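A: Take the step as drawn: `[C@@H]1([CH2:3][C@@:9]([O:2][C:1](=[O:7])C)(C(=O)O1)c1c2ccccc2n(c1)S(c1ccc(cc1)C)(=O)=O)CSC#N>>C[C:1](=[O:2])[OH:7].O=S(c1ccc(C)cc1)(=O)n1cc(c2ccccc12)[C:9]1C(O[C@@H](CSC#N)[CH:3]=1)=O`. The forecaster pictured O7 reaching over to H3 on C3, with O2-C9 breaking. Read left to right, the step is a loss of acetic acid from an acetate.

B: Which bond did it think would give way first?

A: The forecaster reasoned that heterolysis of O2-C9 would come first. The forecaster pictured an ion-pair-like transition state, with the proton transfer coming afterwards.

B: What at C9 should help such a structure?

A: The forecaster expected the tertiary centre to help. The indolyl group on C9 should donate electron density too. The tosyl group on nitrogen should weaken that donation.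

B: And the lactone carbonyl next to C9?

A: That carbonyl should oppose cationic character at C9. The forecaster also expected it to give a conjugated alkene in the product. The forecaster reasoned that nothing would assist the separation of the ion pair in the gas phase. The forecaster concluded that the indolyl help and the carbonyl's opposition would largely cancel.

B: Then what of H3 in such a structure?

A: The forecaster expected H3 in mid-transfer. Since the proton would move after the heterolysis, H3 should lie somewhat closer to C3 than to O7.

B: Now the calculation. What stands behind its numbers?

A: OrbMol v2 (a neural network potential) produced both geometries and energies. The potential was built to copy ωB97M-V in def2-TZVPD. A small network taught on like steps at the potential's target DFT level adjusted the electronic energies and left the geometries unchanged. Energies are gas-phase electronic energy, measured from the minimum on the reactant side.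

B: What is the barrier, then?

A: The calculation arrives at a barrier that comes to 42.7 kcal/mol. The blind guess of 39.0 kcal/mol for the barrier came out 3.7 kcal/mol too low. One starting conformer underlies the barrier.

B: And how do the two sides compare?

A: The step comes with a -2.2 kcal/mol reaction energy, between the minima at either end, the products lying together as one complex.

B: What do the changing bonds look like on those two sides?

A: The calculation places O2-C9 at 1.45 Å at the reactant end, beside C3-H3 measuring 1.09 Å at the start of the path. On the other side stands O7-H3 at 0.98 Å at the product end of the path.

B: And at the saddle point?

A: Wiberg bond orders stem from GFN2-xTB. The breaking bond shows O2-C9 of length 2.10 Å in the transition state, with a bond order of 0.24 for O2-C9. Around it the structure carries a bond order of 1.43 for C1-O7, a bond order of 1.47 for C1-O2 and a bond order of 1.26 for C9-C3.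

B: What of H3 on the carbon side?

A: There the structure has a bond order of 0.54 for C3-H3 and C3-H3 at 1.26 Å in the transition state. The guess of 1.28 Å for C3-H3 was 0.02 Å too long.

B: And on the oxygen side?

A: The forming bond shows a bond order of 0.29 for O7-H3 and O7-H3 at 1.38 Å at the saddle point. The forecast of 1.36 Å for O7-H3 turned out 0.02 Å too short. Zero-point energy is not part of the electronic energies, and a hydrogen moves in this step.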